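Question: for the rearrangement `[H]/[N:2]=[N:3]/C(C)[CH:1]([NH2:6])[CH3:8]>>[H]/[N:6]=[CH:1]/C(C)[N:3]([NH2:2])[CH3:8]`, how high is the barrier at each level applied to the same set of optimised structures?

The bonds change in a ring of six reacting atoms at the saddle point: N2, N3, C8, C1, N6 and H6. Reading round that ring from the drawn structures, the reactant `[H]/[N:2]=[N:3]/C(C)[CH:1]([CH3:8])[NH2:6]` carries a diazene unit N2-N3 at one carbon of the chain and, on the neighbouring carbon C1, an amino group N6 and a methyl group C8. Two bonds form and two bonds break. The hydrogen H6 leaves the amino nitrogen, so that N6-H6 breaks, and it arrives at the terminal diazene nitrogen, where N2-H6 forms. The methyl carbon leaves its carbon, so that C1-C8 breaks, and it arrives at the inner diazene nitrogen, where C8-N3 forms. In the same step C1-N6 rises to a double bond and N3-N2 drops to a single bond. The product `[H]/[N:6]=[CH:1]/C(C)[N:3]([CH3:8])[NH2:2]` is thus an imine at C1 with a methylated hydrazine unit where the diazene stood.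

The saddle point and the minima on both sides were optimised at B3LYP-D3(BJ)/def2-SVP, and every other level is a single point on those structures. What is open is put as questions. How high is the barrier at the geometry's own level? What does each other level give for it, and for the reaction energy? By how much does each level differ from the geometry's own?

The convention comes before any energy: unless something else is named, an energy here is an electronic energy at B3LYP-D3(BJ)/def2-SVP in the gas phase, and a barrier is counted from the minimum at the reactant end of the path.

For the climb to the saddle point, the calculation finds a barrier of 64.7 kcal/mol in electronic energy above the minimum at the reactant end of the path at B3LYP-D3(BJ)/def2-SVP in the gas phase. Leaving out the dispersion term yields a barrier of 65.9 kcal/mol in electronic energy above the minimum at the reactant end of the path at B3LYP/def2-SVP//B3LYP-D3(BJ)/def2-SVP in the gas phase. Next comes a barrier of 75.2 kcal/mol in electronic energy above the minimum at the reactant end of the path at M06-2X/def2-TZVP//B3LYP-D3(BJ)/def2-SVP in the gas phase. The fourth level returns a barrier of 75.9 kcal/mol in electronic energy above the minimum at the reactant end of the path at ωB97M-V/def2-TZVP//B3LYP-D3(BJ)/def2-SVP in the gas phase.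

Now the reaction energies, in the same order of levels. The optimised minima show a reaction energy of 4.8 kcal/mol in electronic energy between the minima at the two ends of the path at B3LYP-D3(BJ)/def2-SVP in the gas phase. The second value is a reaction energy of 4.9 kcal/mol in electronic energy between the minima at the two ends of the path at B3LYP/def2-SVP//B3LYP-D3(BJ)/def2-SVP in the gas phase. Then come a reaction energy of 5.4 kcal/mol in electronic energy between the minima at the two ends of the path at M06-2X/def2-TZVP//B3LYP-D3(BJ)/def2-SVP in the gas phase and a reaction energy of 6.8 kcal/mol in electronic energy between the minima at the two ends of the path at ωB97M-V/def2-TZVP//B3LYP-D3(BJ)/def2-SVP in the gas phase.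

Only the shifts of the barrier remain. Set against B3LYP-D3(BJ)/def2-SVP, B3LYP/def2-SVP//B3LYP-D3(BJ)/def2-SVP raises the barrier, counted from the minimum at the reactant end of the path, by 1.2 kcal/mol, both in electronic energy in the gas phase. Set against B3LYP-D3(BJ)/def2-SVP, M06-2X/def2-TZVP//B3LYP-D3(BJ)/def2-SVP raises the barrier, counted from the minimum at the reactant end of the path, by 10.5 kcal/mol, both in electronic energy in the gas phase. Set against B3LYP-D3(BJ)/def2-SVP, ωB97M-V/def2-TZVP//B3LYP-D3(BJ)/def2-SVP raises the barrier, counted from the minimum at the reactant end of the path, by 11.1 kcal/mol, both in electronic energy in the gas phase.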